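`[F:9][C:3][F:4].CC(C)O[C:6]#[C:7]c1ccccc1`

On the carbene carbon C3 sit two fluorines, F9 and F4, and nothing else: `[F:9][C:3][F:4]`. The partner is the alkyne `CC(C)O[C:6]#[C:7]c1ccccc1`, whose C6 carries an isopropoxy group through its oxygen and whose C7 carries a phenyl ring directly. The product side holds one molecule, `CC(C)O[C:6]1=[C:7](c2ccccc2)[C@:3]1([F:9])[F:4]`. As drawn, from left to right, this step is an addition of a singlet carbene to an alkyne (a cyclopropene forms).

The left side is two molecules and the right side is one. The drawing gives no formal charge on any atom. None of the reacting carbons carries a hydrogen. The isopropoxy group has its oxygen on a carbon that bears two methyl groups and one hydrogen. The phenyl ring is bonded to C7 through one of its six carbons, and it carries no other substituent.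

Two bonds are new on the product side, C3-C6 and C3-C7, and the drawing has none that breaks. C3 has two neighbours in the carbene, F9 and F4, and four in the product, F9, F4, C6 and C7. C6-C7 is a triple bond in the alkyne and a double bond in the product. C6 has two neighbours in the alkyne, the oxygen and C7, and three in the product, with C3 as the new one. C7 likewise has two neighbours in the alkyne, the phenyl ring and C6, and three in the product. The product contains a three-membered ring of carbon atoms with a double bond in it.

Each reaction energy is taken between the separate, relaxed molecules of the two sides; the two levels differ in how the energy is computed, not in the structures: the geometries are those of B3LYP-D3(BJ)/def2-SVP; all energies are electronic energies in the gas phase. This step's reaction energy is -65.6 kcal/mol at B3LYP-D3(BJ)/def2-SVP and -59.3 kcal/mol at ωB97M-V/def2-TZVP; the shift is +6.3 kcal/mol. Among the 239 steps counted for this class, the shift has a median of +6.1 kcal/mol, eight of ten from +5.0 kcal/mol to +7.3 kcal/mol; this step, one of those counted, lies inside that span. For a further step of this class, add 6.1 kcal/mol to the value at B3LYP-D3(BJ)/def2-SVP, and the result estimates that step's reaction energy at ωB97M-V/def2-TZVP, allowing 1.2 kcal/mol (how far that span reaches from its median); the margin tells how well the one level can stand in for the other in this class, not how accurate either is. Worked on this step, -65.6 kcal/mol plus 6.1 kcal/mol makes -59.5 kcal/mol, where ωB97M-V/def2-TZVP gives -59.3 kcal/mol; the difference, 0.2 kcal/mol, is inside the margin.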